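Notes to self on one step. The forecaster had the structures, the bonds that change, the level and the medium in view, and no number of the calculation: no energy, no distance, no bond order. The step as drawn: `FC(F)(F)c1ccc([C@H:1]([CH:6]=[CH2:7])[S:5][C:9]#[N:2])cc1>>FC(F)(F)c1ccc(/[CH:1]=[CH:6]/[CH2:7][N:2]=[C:9]=[S:5])cc1`. As drawn, from left to right, this step is a [3,3]-sigmatropic rearrangement of an allylic cyanate or thiocyanate to an isocyanate or isothiocyanate.

Reading the drawing first. In the reactant C1 bears one hydrogen and carries three groups: the benzene ring with the trifluoromethyl group in the para position, the vinyl group made of C6 and C7, and S5. S5 is joined to C9, and C9 is triple-bonded to N2. In the product C1 and C6 share a double bond, and that double bond sits next to the ring. C7 is now a methylene end bonded to N2, and N2, C9 and S5 form a cumulated unit. N2-C7 forms and S5-C1 breaks. C1-C6 rises to a double bond, C6-C7 drops to a single bond, N2-C9 drops to a double bond, and C9-S5 rises to a double bond. C9 keeps the same two neighbours throughout, and the ring and its trifluoromethyl group stay as they are in the drawing. Walking from C1 through C6, C7, N2, C9 and S5 and back to C1 gives the path of the reacting atoms, a ring of six atoms at the transition state.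

The forecaster reasoned that loosening S5-C1 would put partial positive character on the allylic fragment and partial negative character on sulfur. It reasoned that the benzylic position would spread that positive character into the ring. The trifluoromethyl group should pull against this and moderate the benefit. The forecaster expected the aryl group to trim the barrier. It expected the cost of organizing the six-membered array to add some back in free energy. The forecaster judged the free energy barrier from that balance. The forecaster expected both ends of the transition state to be stretched. It reasoned that the breaking S5-C1 bond would be the longer of the two in relative terms, and it judged a distance for each of the two contacts. The forecaster judged that the bond orders would be about evenly exchanged, and it concluded that the transition state would be central.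

Now the calculation. Unless something else is named, an energy here is a free energy (harmonic, 1 atm) at ωB97M-V/def2-TZVP on geometries from B3LYP-D3(BJ)/def2-SVP in the gas phase and a barrier is counted from the reactant at its lowest located minimum. What sort of saddle point is there, and how high is it? The transition state carries a single imaginary frequency of 211i cm-1, and the path has a single stage. The calculation gives a barrier that comes to 23.3 kcal/mol in free energy (harmonic, 1 atm) above the reactant at its lowest located minimum at ωB97M-V/def2-TZVP//B3LYP-D3(BJ)/def2-SVP in the gas phase. The blind forecast of 23.0 kcal/mol for the barrier in free energy (harmonic, 1 atm) above the reactant at its lowest located minimum at ωB97M-V/def2-TZVP//B3LYP-D3(BJ)/def2-SVP in the gas phase turned out 0.3 kcal/mol too low, which counts as a hit. For the whole step there is a reaction energy of -6.9 kcal/mol in free energy (harmonic, 1 atm) between the reactant and the product, each at its lowest located minimum at ωB97M-V/def2-TZVP//B3LYP-D3(BJ)/def2-SVP in the gas phase.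

Next, the two contacts. The new bond in the product has an N2-C7 distance of 1.43 Å at the product end of the path, and the optimised transition state has an N2-C7 distance of 2.24 Å at the transition state. The forecast of 2.25 Å for N2-C7 turned out 0.01 Å too long, which counts as a hit. The reactant has an S5-C1 distance of 1.90 Å at the reactant end of the path, and the saddle point has an S5-C1 distance of 2.66 Å at the transition state. The forecast of 2.45 Å for S5-C1 turned out 0.21 Å too short. Measured against its own bonded length, N2-C7 is the more stretched contact, so the guess that S5-C1 would be the longer in relative terms did not hold.

By bond order is meant the Wiberg bond order in the IAO basis, by charge the IAO charge, at B3LYP-D3(BJ)/def2-SVP. How far has each bond come by the saddle point? The two main bonds show a bond order of 0.24 for N2-C7 at the transition state and a bond order of 0.28 for S5-C1. The unit around C9 has a bond order of 1.50 for C9-S5 and a bond order of 2.43 for N2-C9. The three-carbon chain has a bond order of 1.42 for C1-C6 and a bond order of 1.51 for C6-C7. Put as progress, N2-C7 has covered 24% of the way to its product bond order, and S5-C1 has covered 68% of the way to its product bond order. At the transition state, N2-C7 is less advanced than S5-C1. Along the path S5-C1 changes before N2-C7. The motion at the saddle point gives a second view: of the stretching of the two forming and breaking bonds in the imaginary mode, N2-C7 makes up 77%, and of the stretching of the two forming and breaking bonds in the imaginary mode, S5-C1 makes up 23%. On average the two forming and breaking bonds stand at 46% of their change in bond order at the transition state, with a synchronicity of 0.53 at the transition state. As to the look of the saddle point, the blind forecast that the transition state would be central holds: the transition state is central.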